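`[NH:7]=[NH:6].CC/[CH:9]=[N:8]/C`

Let's begin with the bonds: two have to be made, H7-C9 and H6-N8, and two have to be broken, H7-N7 and N6-H6, in the reaction `[NH:7]=[NH:6].CC/[CH:9]=[N:8]/C>>CC[CH2:9][NH:8]C.[N:7]#[N:6]`. The step drawn here, read from left to right, is a transfer of two hydrogens from cis-diimide to an imine. Take the left side with me. In `[NH:7]=[NH:6]` you have two nitrogens, N7 and N6, joined by a double bond, and each carries one hydrogen: H7 sits on N7, H6 on N6. In the imine `CC/[CH:9]=[N:8]/C` you have a double bond between C9 and N8, with an ethyl group on C9, a methyl group on N8 and one hydrogen on C9. Now trace the labels across the arrow. H7 ends up on C9, and H6 ends up on N8. So each atom of the imine double bond takes up one hydrogen, and each nitrogen of `[NH:7]=[NH:6]` gives one away. C9-N8 drops to a single bond, which gives the amine `CCCNC`. What remains of the other partner is `[N:7]#[N:6]`, with N7 and N6 joined by a triple bond. Notice that only H7 and H6 move between the molecules; every other atom stays on the partner it came from.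

You will want numbers for this, so here are two conventions. The level is B3LYP-D3(BJ)/def2-SVP in the gas phase and the energies are given in electronic energy, unless something else is named; a barrier is counted from the complex of the two partners. By bond order is meant the Wiberg bond order in the IAO basis.

Put your finger on C9 and N8, the two atoms that have to take up H7 and H6, and on N7 and N6, the two that have to let them go. At 24% of the stretch of the path in which the bonds change the electronic energy at B3LYP-D3(BJ)/def2-SVP in the gas phase is 4.3 kcal/mol above the complex of the two partners, with H7-C9 at 1.91 Å (bond order 0.08), H6-N8 at 1.68 Å (0.14), H7-N7 at 1.08 Å (0.83), N6-H6 at 1.08 Å (0.77). The path has a single stage.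

Where does the transition state lie? The transition state comes at 48% of the stretch of the path in which the bonds change. And how would you class that position? Judged by how far the bond changes have come, the transition state is early. How high is the barrier to get there? The calculation gives a barrier in electronic energy above the complex of the two partners at B3LYP-D3(BJ)/def2-SVP in the gas phase that comes to 5.9 kcal/mol. Beside it stands a barrier in electronic energy above the complex of the two partners at ωB97M-V/def2-TZVP//B3LYP-D3(BJ)/def2-SVP in the gas phase that comes to 12.1 kcal/mol.

Now back to the hydrogens: keep H7 between N7 and C9 in view, and H6 between N6 and N8. At 50% of the stretch of the path in which the bonds change the electronic energy at B3LYP-D3(BJ)/def2-SVP in the gas phase is 5.8 kcal/mol above the complex of the two partners, with H7-C9 at 1.65 Å (bond order 0.23), H6-N8 at 1.41 Å (0.33), H7-N7 at 1.17 Å (0.68), N6-H6 at 1.20 Å (0.58). The point at 50% of that stretch is not the path's end: its energy stands 66.3 kcal/mol above the minimum at the product end of the path. The whole step comes with a -60.5 kcal/mol reaction energy in electronic energy between the minima at the two ends of the path at B3LYP-D3(BJ)/def2-SVP in the gas phase.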